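Next to the reacting atoms in `C[C:8]1=[C:9](Br)[C@H:2]2[C:10](=O)[O:3][C@@H:5]1[CH:11]=[CH:7]2>>O=[C:10]=[O:3].C[c:8]1[cH:5][cH:11][cH:7][cH:2][c:9]1Br` stand a methyl group and a bromine atom: the methyl group sits on C8, bonded to bridgehead C5, and the bromine atom on C9, bonded to bridgehead C2. As drawn, from left to right, this step is a retro-Diels-Alder loss of carbon dioxide from the bicyclic adduct of a 2-pyrone and an alkyne. Each bridgehead carries one hydrogen. C2 is bonded to the carbonyl carbon C10 and C5 to the ester oxygen O3, and C10 and O3 form a lactone bridge between the bridgeheads. Two further two-carbon bridges link C2 and C5: the alkene C7-C11, which carries only hydrogens, and the alkene C8-C9, which carries the methyl group and the bromine atom. Each ring of the bicyclic skeleton has six atoms. Two bonds break, C2-C10 and C5-O3, and the lactone bridge leaves as `O=[C:10]=[O:3]`, in which O3-C10 rises to a double bond. The six remaining ring carbons form the benzene ring of `C[c:8]1[cH:5][cH:11][cH:7][cH:2][c:9]1Br`: C2-C7, C2-C9, C5-C8 and C5-C11 gain double-bond character, and C8-C9 and C7-C11 give up their drawn double bonds to the ring. C2 and C5 now each bear one hydrogen and two ring carbons. Geometries from B3LYP-D3(BJ)/def2-SVP; on them electronic energies in the gas phase, barriers from the reactant at its lowest located minimum. 15.8 kcal/mol at B3LYP/def2-SVP, 15.3 kcal/mol at B3LYP-D3(BJ)/def2-SVP: this step's barrier moves by -0.5 kcal/mol between the two. Among the 357 steps of its class computed alike the median move is -0.4 kcal/mol; between -0.7 kcal/mol and -0.1 kcal/mol lie eight of ten: this step lies inside that span. The rule to carry over to a next step of this class computed alike: barrier at B3LYP/def2-SVP plus the class's median gives the barrier at B3LYP-D3(BJ)/def2-SVP, within 0.3 kcal/mol for eight of ten or more of the steps counted. If nothing is added, this step's barrier at B3LYP/def2-SVP is 0.5 kcal/mol off the one at B3LYP-D3(BJ)/def2-SVP; once the median is added the distance is 0.1 kcal/mol (the sum: 15.4 kcal/mol): within the allowance. This step belongs to the 357 steps counted.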